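How high is the barrier of this step, and how far does that number differ from level to level?

Let us read the groups off the drawing: `[CH2:1]=[CH:5][CH:9]=[O:3].CC(C)O[CH:7]=[C:6](C)C>>CC(C)O[C@@H:7]1[O:3][CH:9]=[CH:5][CH2:1][C:6]1(C)C`. In the first molecule, C1 is a bare methylene end, double-bonded to C5. C5 carries one hydrogen and is bonded to C9, and C9 carries one hydrogen and is double-bonded to O3. In the second molecule, C7 carries one hydrogen and the isopropoxy group, attached through its oxygen, while C6, the other end of that double bond, carries two methyl groups.

Now compare the two sides of the arrow. Two bonds form, C1-C6 and O3-C7. C1-C5 drops to a single bond, C5-C9 rises to a double bond, C9-O3 drops to a single bond, and C6-C7 drops to a single bond. As drawn, from left to right, this step is a hetero-Diels-Alder reaction of a heterodiene with an alkene. In the calculation, the reacting atoms at the saddle point form a ring of six atoms, and the transition state is endo.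

The saddle point and the minima on both sides were optimised at B3LYP-D3(BJ)/def2-SVP, and every other level here is a single point on those geometries. That leaves three open questions. How high is the barrier at the geometry's own level? What is the reaction energy there? And what do the other levels give for the same structures?

What follows is electronic energy at B3LYP-D3(BJ)/def2-SVP in the gas phase, with each barrier counted from the separated molecules, wherever nothing else is named. The calculation finds a barrier of 9.9 kcal/mol at B3LYP-D3(BJ)/def2-SVP in the gas phase, in electronic energy, above the separated molecules. Across the whole step there is a reaction energy of -35.0 kcal/mol at B3LYP-D3(BJ)/def2-SVP in the gas phase, in electronic energy, between the separate, relaxed molecules of the two sides.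

Take next the two levels that keep the basis set of the geometry's level. One of them brings a barrier of 7.7 kcal/mol at PBE0-D3(BJ)/def2-SVP//B3LYP-D3(BJ)/def2-SVP in the gas phase, in electronic energy, above the separated molecules. Beside it stands a reaction energy of -43.8 kcal/mol at PBE0-D3(BJ)/def2-SVP//B3LYP-D3(BJ)/def2-SVP in the gas phase, in electronic energy, between the separate, relaxed molecules of the two sides. With B3LYP-D3(BJ)/def2-SVP as the reference, PBE0-D3(BJ)/def2-SVP//B3LYP-D3(BJ)/def2-SVP gives a barrier, counted from the separated molecules, that is 2.2 kcal/mol lower, in electronic energy in the gas phase.

The other brings a barrier of 12.3 kcal/mol at ωB97X-D/def2-SVP//B3LYP-D3(BJ)/def2-SVP in the gas phase, in electronic energy, above the separated molecules. For the whole step it yields a reaction energy of -41.0 kcal/mol at ωB97X-D/def2-SVP//B3LYP-D3(BJ)/def2-SVP in the gas phase, in electronic energy, between the separate, relaxed molecules of the two sides. With B3LYP-D3(BJ)/def2-SVP as the reference, ωB97X-D/def2-SVP//B3LYP-D3(BJ)/def2-SVP gives a barrier, counted from the separated molecules, that is 2.4 kcal/mol higher, in electronic energy in the gas phase.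

What do the two levels with other basis sets give? The first of this pair yields a barrier of 13.6 kcal/mol at M06-2X/6-311+G(d,p)//B3LYP-D3(BJ)/def2-SVP in the gas phase, in electronic energy, above the separated molecules. Its value for the whole step is a reaction energy of -37.6 kcal/mol at M06-2X/6-311+G(d,p)//B3LYP-D3(BJ)/def2-SVP in the gas phase, in electronic energy, between the separate, relaxed molecules of the two sides. With B3LYP-D3(BJ)/def2-SVP as the reference, M06-2X/6-311+G(d,p)//B3LYP-D3(BJ)/def2-SVP gives a barrier, counted from the separated molecules, that is 3.7 kcal/mol higher, in electronic energy in the gas phase.

The remaining level gives a barrier of 16.0 kcal/mol at ωB97M-V/def2-TZVP//B3LYP-D3(BJ)/def2-SVP in the gas phase, in electronic energy, above the separated molecules. Next to it comes a reaction energy of -36.2 kcal/mol at ωB97M-V/def2-TZVP//B3LYP-D3(BJ)/def2-SVP in the gas phase, in electronic energy, between the separate, relaxed molecules of the two sides. With B3LYP-D3(BJ)/def2-SVP as the reference, ωB97M-V/def2-TZVP//B3LYP-D3(BJ)/def2-SVP gives a barrier, counted from the separated molecules, that is 6.1 kcal/mol higher, in electronic energy in the gas phase.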